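`COc1cc[n:3]cc1.COC(=O)[CH2:8][Cl:2]`

Take a look at the two molecules on the board and start with what sits around the reacting atoms. N3 is a ring nitrogen, and the ring carbon straight across from it bears a methoxy group. C8 is a methylene carbon with Cl2 on one side and the ester group on the other. Here is the reaction as drawn: `COc1cc[n:3]cc1.COC(=O)[CH2:8][Cl:2]>>COC(=O)[CH2:8][n+:3]1ccc(OC)cc1.[Cl-:2]`. The step drawn here, read from left to right, is a Menshutkin-type alkylation of an azine at nitrogen by an alkyl halide. What has to change? N3-C8 forms and C8-Cl2 breaks, so two neutral molecules on the left become a cation and a chloride anion on the right.

What could you estimate from these drawings alone? The forecaster reasoned that the methoxy group would make this nitrogen a better nucleophile than that of the parent ring. It thought the ester carbonyl should speed substitution at the primary carbon C8. The forecaster judged chloride a decent leaving group, and that would keep the barrier from being very low. It expected the surrounding medium to solvate the cation and especially the small chloride strongly. The forecaster concluded that the reaction would run downhill.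

So how high is the saddle point? Energies are given in electronic energy at ωB97M-V/def2-TZVP//B3LYP-D3(BJ)/ma-def2-SVP (with p functions on hydrogen) in a conductor-like polarizable continuum model of acetonitrile, unless something else is named, and a barrier is counted from the separated molecules; the geometries were optimised in that medium too. On that footing the calculation arrives at a barrier of 15.4 kcal/mol in electronic energy above the separated molecules at ωB97M-V/def2-TZVP//B3LYP-D3(BJ)/ma-def2-SVP (with p functions on hydrogen) in a conductor-like polarizable continuum model of acetonitrile. The blind forecast of 22.0 kcal/mol for the barrier in electronic energy above the separated molecules at ωB97M-V/def2-TZVP//B3LYP-D3(BJ)/ma-def2-SVP (with p functions on hydrogen) in a conductor-like polarizable continuum model of acetonitrile lies 6.6 kcal/mol over the calculated value.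

Is that the only number you may call the barrier? Keep the saddle point and change the kind of energy. One rung up the ladder, you have a barrier of 15.9 kcal/mol in electronic energy with zero-point energy above the separated molecules at ωB97M-V/def2-TZVP//B3LYP-D3(BJ)/ma-def2-SVP (with p functions on hydrogen) in a conductor-like polarizable continuum model of acetonitrile. Next comes a barrier of 16.1 kcal/mol in enthalpy above the separated molecules at ωB97M-V/def2-TZVP//B3LYP-D3(BJ)/ma-def2-SVP (with p functions on hydrogen) in a conductor-like polarizable continuum model of acetonitrile. The following rung brings a barrier of 27.4 kcal/mol in free energy (harmonic, 1 atm) above the separated molecules at ωB97M-V/def2-TZVP//B3LYP-D3(BJ)/ma-def2-SVP (with p functions on hydrogen) in a conductor-like polarizable continuum model of acetonitrile. Going from electronic energy to free energy (harmonic, 1 atm) at B3LYP-D3(BJ)/ma-def2-SVP (with p functions on hydrogen) in a conductor-like polarizable continuum model of acetonitrile raises the barrier, counted from the separated molecules, by 12.0 kcal/mol.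

What about the soft vibrations? The treatment of low modes after Grimme gives each vibration an entropy between that of a harmonic oscillator and that of a free rotor, the softer the vibration the closer to the rotor, while zero-point energy and enthalpy stay harmonic. With that treatment you get a barrier of 28.7 kcal/mol in free energy (low modes after Grimme, 1 atm) above the separated molecules at ωB97M-V/def2-TZVP//B3LYP-D3(BJ)/ma-def2-SVP (with p functions on hydrogen) in a conductor-like polarizable continuum model of acetonitrile. Now change the standard state. The harmonic treatment then yields a barrier of 25.5 kcal/mol in free energy (harmonic, 1 M) above the separated molecules at ωB97M-V/def2-TZVP//B3LYP-D3(BJ)/ma-def2-SVP (with p functions on hydrogen) in a conductor-like polarizable continuum model of acetonitrile. The treatment of the low modes yields a barrier of 26.8 kcal/mol in free energy (low modes after Grimme, 1 M) above the separated molecules at ωB97M-V/def2-TZVP//B3LYP-D3(BJ)/ma-def2-SVP (with p functions on hydrogen) in a conductor-like polarizable continuum model of acetonitrile.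

Now return to the bare electronic energy and vary the method. What does each level say? The barrier in electronic energy above the separated molecules in a conductor-like polarizable continuum model of acetonitrile, always with the saddle point and the minima on both sides as optimised at B3LYP-D3(BJ)/ma-def2-SVP (with p functions on hydrogen), comes to 7.6 kcal/mol at B3LYP-D3(BJ)/ma-def2-SVP (with p functions on hydrogen), 9.9 kcal/mol at B3LYP-D3(BJ)/def2-TZVP, 13.0 kcal/mol at PBE0-D3(BJ)/def2-TZVP and 15.4 kcal/mol at ωB97M-V/def2-TZVP.

And the medium? Begin with the weakest test on your list. Going from the gas phase to a conductor-like polarizable continuum model of dichloromethane at B3LYP-D3(BJ)/ma-def2-SVP (with p functions on hydrogen), both on the geometries optimised in a conductor-like polarizable continuum model of acetonitrile, in electronic energy, lowers the barrier, counted from the separated molecules, by 4.3 kcal/mol. Then take the medium of the geometries. Going from the gas phase to a conductor-like polarizable continuum model of acetonitrile at B3LYP-D3(BJ)/ma-def2-SVP (with p functions on hydrogen), both on the geometries optimised in a conductor-like polarizable continuum model of acetonitrile, in electronic energy, lowers the barrier, counted from the separated molecules, by 4.9 kcal/mol. Last comes the third continuum. Going from the gas phase to a conductor-like polarizable continuum model of water at B3LYP-D3(BJ)/ma-def2-SVP (with p functions on hydrogen), both on the geometries optimised in a conductor-like polarizable continuum model of acetonitrile, in electronic energy, lowers the barrier, counted from the separated molecules, by 5.0 kcal/mol.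

Where does the step lead? The step has a -14.6 kcal/mol reaction energy in electronic energy between the separate, relaxed molecules of the two sides at ωB97M-V/def2-TZVP//B3LYP-D3(BJ)/ma-def2-SVP (with p functions on hydrogen) in a conductor-like polarizable continuum model of acetonitrile. The blind forecast of -8.0 kcal/mol for the reaction energy in electronic energy between the separate, relaxed molecules of the two sides at ωB97M-V/def2-TZVP//B3LYP-D3(BJ)/ma-def2-SVP (with p functions on hydrogen) in a conductor-like polarizable continuum model of acetonitrile lies 6.6 kcal/mol over the calculated value. The path shows a -17.7 kcal/mol reaction energy in electronic energy between the minima at the two ends of the path at ωB97M-V/def2-TZVP//B3LYP-D3(BJ)/ma-def2-SVP (with p functions on hydrogen) in a conductor-like polarizable continuum model of acetonitrile. The calculation gives a -26.2 kcal/mol reaction energy in electronic energy between the minima at the two ends of the path at B3LYP-D3(BJ)/ma-def2-SVP (with p functions on hydrogen) in a conductor-like polarizable continuum model of acetonitrile.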